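Student: In this rearrangement, which bonds move, in what sequence, and how high is the climb?

Start with what is drawn. The reactant is `C[C:6](=O)[O:5]O[C:9](N)=[O:1]`. C6 is the carbon of an acetyl group: it carries a methyl group, a doubly bonded oxygen and the peroxide oxygen O5. O5 is joined to a second oxygen, and that oxygen sits on C9. C9 bears an amino group and the doubly bonded oxygen O1. The product is `C[C:6](=O)[O:1][C:9]1(N)O[O:5]1`. There the acetyl carbon is attached to O1, and C9 sits in a three-membered ring with the two peroxide oxygens. In the drawn structures C6-O1 forms, C9-O5 forms, C6-O5 breaks, and C9-O1 drops to a single bond. At the transition state the reacting atoms C6, O5, C9 and O1 make a ring of four atoms.

What would one expect from the structures alone? The forecaster reasoned that an oxygen lone pair attacks a carbonyl carbon more easily than the leaving group departs. It reasoned that O1 would therefore bond to C6 while C6-O5 should still be intact. Only afterwards would C6-O5 lengthen, and the freed O5 should then swing onto C9. From this the forecaster pictured two stages through one transition state, with one bond expected to form and the other two expected to change afterwards. The forecaster judged the small peroxide ring to be costly and expected the product to lie well above the reactant. A transition state leading to such a product should look like it, and the forecaster thought that it would come late. The barrier was expected to exceed that energy gap plus the cost of bringing O5 into the ring.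

Now walk along the computed path. Two conventions are needed: the level is B3LYP-D3(BJ)/def2-SVP in the gas phase and the energies are given in electronic energy, unless something else is named; a barrier is counted from the minimum at the reactant end of the path; and the bond orders are of Wiberg's kind, in the IAO basis.

Look at the three changing contacts near the start of the stretch: at 26% of the stretch of the path in which the bonds change the electronic energy at B3LYP-D3(BJ)/def2-SVP in the gas phase is 25.0 kcal/mol above the minimum at the reactant end of the path, with C9-O5 at 2.22 Å (bond order 0.02), C6-O1 at 1.99 Å (0.20), C6-O5 at 1.59 Å (0.71).

Where is the top? In the calculation the transition state comes at 64% of the stretch of the path in which the bonds change. The climb to it comes out as a barrier of 53.4 kcal/mol in electronic energy above the minimum at the reactant end of the path at B3LYP-D3(BJ)/def2-SVP in the gas phase. A single-point energy on the same geometry yields a barrier of 52.5 kcal/mol in electronic energy above the minimum at the reactant end of the path at ωB97M-V/def2-TZVP//B3LYP-D3(BJ)/def2-SVP in the gas phase. On the height, the blind forecast of 42.0 kcal/mol for the barrier in electronic energy above the minimum at the reactant end of the path at B3LYP-D3(BJ)/def2-SVP in the gas phase was 11.4 kcal/mol too low. The blind forecast that the transition state would be late holds: judged by how far the bond changes have come, the transition state is late.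

Next, the ring closure at C9 set against the transfer of the acetyl group. The computed bond orders show that along the path C9-O5 lags behind C6-O1, and along the path C9-O5 lags behind C6-O5. For the two bonds at C6, the blind forecast that C6-O1 would change before C6-O5 along the path stays open: the calculation does not settle it. As to the number of stages, the forecast that the path would run in two stages does not hold: the path runs in one stage.

What remains is the product end, where the three-membered ring and the new ester linkage can be inspected: at 100% of the stretch of the path in which the bonds change the electronic energy at B3LYP-D3(BJ)/def2-SVP in the gas phase is 37.7 kcal/mol above the minimum at the reactant end of the path, with C9-O5 at 1.41 Å (bond order 0.83), C6-O1 at 1.42 Å (0.88), C6-O5 at 2.66 Å (0.01).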